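`C[C:2](=[CH2:4])[CH2:3][S@@:6](C)=[N:7]S(=O)(=O)CC#N`

Let's begin with what sits around the reacting atoms on the board. S6 carries a methyl group, the methylene carbon C3 and, by a double bond, N7. N7 bears a sulfonyl group, and that sulfonyl group carries a cyanomethyl group. C3 is joined to C2, which has a methyl group of its own and a double bond to the terminal methylene C4. Here is the step as drawn: `C[C:2](=[CH2:4])[CH2:3][S@@:6](C)=[N:7]S(=O)(=O)CC#N>>C[C:2]([CH2:4][N:7](S(=O)(=O)CC#N)[S:6]C)=[CH2:3]`.

The step drawn here, read from left to right, is a [2,3] rearrangement of an allyl sulfilimine to an N-allyl sulfenamide.

Reading across the arrow, C4-N7 forms, C3-S6 breaks, C2-C3 rises to a double bond, and C4-C2 and S6-N7 each drop to a single bond. So what would one guess from the drawing alone? The forecaster pictured the sulfur-nitrogen link as a polarized, ylide-like bond with negative charge on N7. The forecaster reasoned that this charge would make N7 nucleophilic enough to attack C4 and would leave C3-S6 weak. The forecaster expected the sulfonyl group to temper that nucleophilicity and raise the barrier a little. The forecaster judged the terminal carbon C4 a favourable end for the new bond. The forecaster reasoned that an ordinary single bond at C4-N7 in place of a charge-separated sulfur-nitrogen bond should release energy. The forecaster expected the step to run clearly downhill.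

Before we write any energy on the board, a word on the count: energies are given in electronic energy at ωB97M-V/def2-TZVP//B3LYP-D3(BJ)/def2-SVP in the gas phase and a barrier is counted from the reactant at its lowest located minimum, unless something else is named. The calculation gives a barrier of 22.6 kcal/mol in electronic energy above the reactant at its lowest located minimum at ωB97M-V/def2-TZVP//B3LYP-D3(BJ)/def2-SVP in the gas phase. The blind forecast of 19.0 kcal/mol for the barrier in electronic energy above the reactant at its lowest located minimum at ωB97M-V/def2-TZVP//B3LYP-D3(BJ)/def2-SVP in the gas phase was 3.6 kcal/mol too low.

We can also start the count at the other zero on offer, where the calculation has a barrier of 22.6 kcal/mol in electronic energy above the minimum at the reactant end of the path at ωB97M-V/def2-TZVP//B3LYP-D3(BJ)/def2-SVP in the gas phase.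

Now we keep the geometries and turn to the level of theory: on the geometries optimised at B3LYP-D3(BJ)/def2-SVP, the saddle point's and those of the minima on both sides, the barrier in electronic energy above the reactant at its lowest located minimum in the gas phase comes to 12.3 kcal/mol at B3LYP-D3(BJ)/def2-SVP, 13.4 kcal/mol at B3LYP/6-31G(d), 18.6 kcal/mol at ωB97X-D/def2-SVP and 22.6 kcal/mol at ωB97M-V/def2-TZVP. We write the shifts beside those rows. Set against B3LYP-D3(BJ)/def2-SVP, B3LYP/6-31G(d)//B3LYP-D3(BJ)/def2-SVP raises the barrier, counted from the reactant at its lowest located minimum, by 1.1 kcal/mol; both barriers are in electronic energy in the gas phase. On the next row, set against B3LYP-D3(BJ)/def2-SVP, ωB97X-D/def2-SVP//B3LYP-D3(BJ)/def2-SVP raises the barrier, counted from the reactant at its lowest located minimum, by 6.3 kcal/mol; both barriers are in electronic energy in the gas phase.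

Now we follow the step to its end. We note a reaction energy of -22.4 kcal/mol in electronic energy between the minima at the two ends of the path at B3LYP-D3(BJ)/def2-SVP in the gas phase. The path has a reaction energy of -14.3 kcal/mol in electronic energy between the minima at the two ends of the path at ωB97M-V/def2-TZVP//B3LYP-D3(BJ)/def2-SVP in the gas phase. The step has a reaction energy of -14.3 kcal/mol in electronic energy between the reactant and the product, each at its lowest located minimum at ωB97M-V/def2-TZVP//B3LYP-D3(BJ)/def2-SVP in the gas phase. As for where the step ends, the blind forecast of -24.0 kcal/mol for the reaction energy in electronic energy between the reactant and the product, each at its lowest located minimum at ωB97M-V/def2-TZVP//B3LYP-D3(BJ)/def2-SVP in the gas phase was 9.7 kcal/mol too low.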